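I look at `C1N(c2c(OC)cccc2)CCN(C1)[CH2:2][C@H:7]1[O:1][CH2:9][CH2:5][O:8][C:6]1([c:4]1ccccc1)[c:3]1ccccc1`. I begin at the methoxy group on the benzene ring. The neighbouring ring carbon bonds to a nitrogen of the piperazine ring. The opposite nitrogen carries the methylene C2, and C2 leads to C7. Both energies and geometries come from the neural network potential OrbMol v2. Here I reach the moving part: C7, C6, O8, C5, C9 and O1 form a closed ring, with O1 and O8 opposite each other. C7 carries C2 and a hydrogen. C6 carries phenyl rings attached through C3 and C4. C5 and C9 are bare methylenes. What happens here is a 1,4-dioxane ring passing out of its chair. How do C2, C3 and C4 stand at the start? The chair is the one in which C2 on C7 is axial, C3 on C6 is equatorial and C4 on C6 is axial. Whether this chair is the lower of the two was not computed. What shape does the ring reach at the end of this step? The ring sets out as a chair and ends as a twist-boat. I follow the ring's pucker along the path. The ring's puckering amplitude is 0.56 Å in the chair, 0.56 Å at the saddle point and 0.70 Å in the twist-boat. The potential imitates ωB97M-V with def2-TZVPD. How far up does the path climb? Numbers mean gas-phase electronic energy, counted from the starting minimum. The ring crosses a saddle point 7.8 kcal/mol above the start. The path was traced from one starting conformer. The step ends 4.2 kcal/mol above its start. That leaves 3.6 kcal/mol for the reverse step. This is the first leg of a ring inversion; the way on to the other chair was not computed.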